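Let us begin with what the forecaster could see, and what not. It had the two drawn structures, the list of bonds that change, and the method to be used. It had no energy, no length and no bond order from the calculation. You are in the same position for the next few minutes, so look at the reactant with me: `C[C@@H:2](c1ccoc1)/[CH:3]=[CH:5]\[CH:1]=[CH2:7]`.

What is bonded to what? C2 is a saturated carbon that carries a methyl group, a furyl ring and the hydrogen H2. From C2 a chain runs through C3, C5 and C1 to the terminal methylene C7, with double bonds drawn at C3-C5 and at C1-C7. Now the product: `C/[C:2](c1ccoc1)=[CH:3]/[CH:5]=[CH:1]\[CH3:7]`. The hydrogen has moved. H2-C2 breaks and H2-C7 forms. C2-C3 rises to a double bond, and so does C5-C1. C3-C5 drops to a single bond, and so does C1-C7. The carbon skeleton stays as it was.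

How did the forecaster get from there to a barrier? The forecaster pictured a hydrogen shift across the diene with one transition state, in which the hydrogen would bridge both carbons. It reasoned that the new double bond at C2 would be conjugated with the furan ring, so that the step should release energy. The forecaster argued that this should pull the barrier somewhat under that of an unsubstituted parent. It thought that the furyl ring would also stabilise whatever delocalised character develops at C2 on the way. Against this, the forecaster assumed that folding the chain would cost a little.

And the geometry? The forecaster expected the hydrogen roughly midway between the two carbons. It reasoned that the release of energy should leave the breaking bond slightly shorter than the forming one. Its guess for the position of the transition state was central.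

Now you may look at the calculation, beginning with the hydrogen itself. At the start, the optimised structure has H2-C2 measuring 1.10 Å at the reactant end of the path. How long is that bond at the top of the path? The saddle point shows H2-C2 measuring 1.46 Å at the transition state. On this breaking bond, the forecast of 1.40 Å for H2-C2 is 0.06 Å shorter than the calculated value and counts as a hit. The partner bond comes next, and the calculation finds H2-C7 measuring 1.44 Å. The forecast of 1.46 Å for H2-C7 is 0.02 Å longer than the calculated value and counts as a hit.

Lengths are one way to ask where the hydrogen is; bond orders are another. A word on definitions before you read them: the bond orders are of Wiberg's kind, in the IAO basis and the charges are IAO charges, at B3LYP-D3(BJ)/def2-SVP. At the saddle point you find H2-C2 with a bond order of 0.44 at the transition state and H2-C7 with a bond order of 0.46. What of the carbon chain? It shows C2-C3 with a bond order of 1.28, C3-C5 with a bond order of 1.51 and C5-C1 with a bond order of 1.41. The remaining bond of the chain is C1-C7 with a bond order of 1.42. Does the hydrogen carry charge as it travels? The computed values are a charge of 0.14 e on H2 at the reactant end of the path and a charge of 0.13 e on H2 at the transition state.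

How far along is each of the two bonds to hydrogen? In the calculation H2-C2 stands at 52% of its change in bond order, and H2-C7 stands at 48% of its change in bond order. For the pair, the two forming and breaking bonds have made 50% of their change in bond order on average. As to where the saddle point lies on the path, the blind forecast that the transition state would be central holds: the transition state is central.

That leaves the energies, and you need the convention: energies are given in electronic energy at ωB97M-V/def2-TZVP//B3LYP-D3(BJ)/def2-SVP in the gas phase, unless something else is named, and a barrier is counted from the reactant at its lowest located minimum. Where does the product end up? The calculation gives a reaction energy in electronic energy between the separate, relaxed molecules of the two sides at ωB97M-V/def2-TZVP//B3LYP-D3(BJ)/def2-SVP in the gas phase that comes to -4.9 kcal/mol. Does a surrounding medium change the climb? For the polar case, going from the gas phase to the SMD (solvation model based on density) continuum model of acetonitrile at B3LYP-D3(BJ)/def2-SVP, in electronic energy, moves the barrier, counted from the reactant at its lowest located minimum, by 0.8 kcal/mol, which counts as about the same. How high, then, is the climb? With the geometry's own functional you get a barrier in electronic energy above the reactant at its lowest located minimum at B3LYP-D3(BJ)/def2-SVP in the gas phase that comes to 33.3 kcal/mol. The reference method yields a barrier in electronic energy above the reactant at its lowest located minimum at ωB97M-V/def2-TZVP//B3LYP-D3(BJ)/def2-SVP in the gas phase that comes to 37.7 kcal/mol. Set against that number, the blind forecast of 29.0 kcal/mol for the barrier in electronic energy above the reactant at its lowest located minimum at ωB97M-V/def2-TZVP//B3LYP-D3(BJ)/def2-SVP in the gas phase lies 8.7 kcal/mol under the calculated value.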